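`CC(C)(C)[C@H:1]([CH3:7])[N+:4](C)(C)[O-:8]`

H7-O8, H7-C7 and C1-N4 are the bonds to account for in `CC(C)(C)[C@H:1]([CH3:7])[N+:4](C)(C)[O-:8]>>CC(C)(C)[CH:1]=[CH2:7].C[N:4](C)[OH:8]`. The step drawn here, read from left to right, is a Cope elimination.

What is the molecule on the left? It is an amine oxide. N4 carries two methyl groups, the oxygen O8 and the carbon C1, and it has a formal positive charge. O8 has a formal negative charge and N4 as its sole partner.

What sits at the reacting carbons? C1 is a stereocentre as drawn, with one hydrogen, a tert-butyl group, N4 and C7 around it. C7 is a methyl carbon, and H7 is one of its three hydrogens.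

What stands on the right? There are two neutral molecules. One is an alkene, in which C1 carries the tert-butyl group and C7 is a terminal methylene carbon; this alkene has no stereocentre. The other is dimethylhydroxylamine, with N4 as its nitrogen and O8 as its oxygen.

Which bonds are new on the product side, and which are gone? H7-O8 is new. H7-C7 and C1-N4 are gone. C7-C1 rises to a double bond. H7 passes from C7 to O8.

Only the level of the energy changes: the geometries are those of B3LYP-D3(BJ)/def2-SVP; reaction energies are differences between the separate, relaxed molecules of the two sides; the energies are electronic, in the gas phase. This step's reaction energy is 1.2 kcal/mol at B3LYP-D3(BJ)/def2-SVP and -2.8 kcal/mol at B3LYP-D3(BJ)/def2-TZVP; that is a shift of -4.0 kcal/mol; the two levels give the reaction energy opposite signs. Over 61 counted steps of this class, the shift has a median of -3.0 kcal/mol, eight of ten from -4.3 kcal/mol to -2.0 kcal/mol; this step is among those counted and lies inside that span. As to a further step of the class, the class's rule gives its reaction energy at B3LYP-D3(BJ)/def2-TZVP as the one at B3LYP-D3(BJ)/def2-SVP less 3.0 kcal/mol, give or take 1.3 kcal/mol (how far the span above reaches from its median); it is the shift's spread that the margin measures: how near either level comes to the true value is another matter. For this step the rule yields 1.2 kcal/mol less 3.0 kcal/mol, that is -1.8 kcal/mol; the calculation at B3LYP-D3(BJ)/def2-TZVP has -2.8 kcal/mol, 1.0 kcal/mol away, inside the margin.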